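What are the two molecules of this step, which bonds between which atoms are new and which are gone, and what sits at those atoms? On the left stands `CO[C@@:9]1(c2ccncc2)[CH:8]=[CH:6][C:2]1=O`: C9 carries a methoxy group and a pyridyl group, joined through the ring carbon opposite the pyridine nitrogen, and its neighbour C2 carries the carbonyl oxygen. On the right stands `CO/[C:9](c1ccncc1)=[CH:8]/[CH:6]=[C:2]=O`. As drawn, from left to right, this step is an electrocyclic ring opening of a cyclobutenone to a vinylketene.

The molecule on the left has a four-membered carbocycle. Its ring atoms are the ketone carbon C2, the two alkene carbons C6 and C8, each with one hydrogen, and C9, a stereocentre drawn with four different partners. The molecule on the right is an open chain that runs from C9 through C8 and C6 to C2 and ends in the carbonyl oxygen. C2-C9 breaks, and no pair of atoms unbonded on the left is bonded on the right. C8-C9 rises to a double bond, C2-C6 rises to a double bond, and C6-C8 drops to a single bond. C2 now has two neighbours, C6 and oxygen, with a double bond to each. C9 is an alkene carbon, drawn with its methoxy group trans to C6.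

Electronic energies in the gas phase are used throughout; a reaction energy is the difference between the minima at the two ends of the path; both levels are run on one set of geometries, from B3LYP-D3(BJ)/def2-SVP. The reaction energy of this step is -8.3 kcal/mol at M06-2X/def2-TZVP, -5.1 kcal/mol at ωB97M-V/def2-TZVP: a shift of +3.2 kcal/mol. Within the class, over 127 counted steps, the median shift is +2.6 kcal/mol, with eight of ten between +2.1 kcal/mol and +3.4 kcal/mol; among those counted, this step lies inside that span. On a further step of the class, the estimate of the reaction energy at ωB97M-V/def2-TZVP is the value at M06-2X/def2-TZVP plus 2.6 kcal/mol, usually to within 0.8 kcal/mol (how far that span reaches from its median); the margin is on the shift between the two levels alone, not on how accurate either level is. On this step: -8.3 kcal/mol plus 2.6 kcal/mol gives -5.7 kcal/mol; the value computed at ωB97M-V/def2-TZVP is -5.1 kcal/mol, 0.6 kcal/mol away, inside the margin.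

How often such an estimate holds was counted on some computed cases of the class; for further cases it may hold less often.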